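`C[N+:6]([CH-:2][C:9](F)=[CH2:8])=[CH2:5]>>C[N:6]1[CH:2]=[C:9](F)[CH2:8][CH2:5]1`

`CC(C)(C)O[C:9](=[CH2:8])[CH-:2][N+:6](C)=[CH2:5]>>CC(C)(C)O[C:9]1=[CH:2][N:6](C)[CH2:5][CH2:8]1`

The pair shown is made of two reactions of a single class: each time, from left to right as drawn, a 1,5-electrocyclisation of a C-vinyl azomethine ylide.

The fluoro member and the tert-butoxy member share one open chain of five atoms on the left-hand side, in the sequence C5, N6, C2, C9, C8. In each left-hand side this chain is an overall neutral molecule with two formal charges: N6 carries the positive charge and is double-bonded to the methylene carbon C5, C2 carries the negative charge, and C9 is double-bonded to the methylene end C8. Each right-hand side is an uncharged five-membered ring with one nitrogen atom and one carbon-carbon double bond. The ring closes through one new bond, C5-C8, which joins the two ends of the chain. The formal charges on N6 and C2 are gone. Each of N6-C5 and C9-C8 drops to a single bond, and C2-C9 rises to a double bond. The one group that is changed stands on C9: a fluorine atom in the fluoro member, and a tert-butoxy group, bound through its oxygen, in the tert-butoxy member. On both sides it sits directly on C9, an atom whose bonds change. C9 is next to C8, one end of the new bond, so the group sits one atom away from C5-C8.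

The four reaction energies are electronic energies, computed for the gas phase; lower means more negative or less positive, and a lower member is named only where the two differ by more than 1.0 kcal/mol; the structures of reactants and products were optimised once, at B3LYP-D3(BJ)/def2-SVP, and both levels use them; both reaction energies are defined alike: the difference between the reactant and the product, each at its lowest located minimum, with the left-hand side subtracted. The reaction energies at B3LYP/def2-SVP are -31.7 kcal/mol (the fluoro member) and -36.2 kcal/mol (the tert-butoxy member); the two differ by 4.5 kcal/mol, with the tert-butoxy member the lower. At B3LYP-D3(BJ)/def2-SVP the fluoro member shows a reaction energy of -31.9 kcal/mol, the tert-butoxy member one of -35.6 kcal/mol; the two differ by 3.7 kcal/mol, with the tert-butoxy member the lower. The difference, the tert-butoxy member's reaction energy less the fluoro member's, is what a formal exchange would cost or give: the tert-butoxy member's reaction forwards together with the fluoro member's backwards. Between B3LYP/def2-SVP and B3LYP-D3(BJ)/def2-SVP the shifts in reaction energy are -0.2 kcal/mol for the fluoro member, +0.6 kcal/mol for the tert-butoxy member; the difference reads -4.5 kcal/mol at B3LYP/def2-SVP and -3.7 kcal/mol at B3LYP-D3(BJ)/def2-SVP and so changes by 0.8 kcal/mol. For this class the count runs over 154 pairs, which draw on 112 reactions: the median shift of a reaction energy is 0.6 kcal/mol in size, the median change of a difference 0.2 kcal/mol; eight in ten differences change by 0.8 kcal/mol or less; a lower member can be named at B3LYP/def2-SVP in 129 pairs: at B3LYP-D3(BJ)/def2-SVP the same member is lower in 126, the other in none, and the call is too close in 3; the pairs counted for the class include this pair. Given a further pair from this class, take the difference at B3LYP-D3(BJ)/def2-SVP to be its value at B3LYP/def2-SVP: within 0.8 kcal/mol of that value eight times out of ten; of the 129 ranked pairs the ranking survives in 126; for a single reaction energy the median shift is 0.6 kcal/mol: at least twice a difference's 0.2 kcal/mol; whether either level is right in itself, these counts do not say. This pair's own difference changes by 0.8 kcal/mol between the two settings, within the rule's 0.8 kcal/mol; the ranking is the same both times: the tert-butoxy member lies lower at B3LYP/def2-SVP and at B3LYP-D3(BJ)/def2-SVP.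

How often such an estimate holds was counted on some computed cases of the class; for further cases it may hold less often.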